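`Br/[CH:2]=[CH:6]/[CH:4]=[CH2:5].C1CC1[CH:1]=[O:3]`

Student: When somebody quotes the barrier of this cycloaddition, which number do they mean?

Tutor: Let us look at the ring of atoms in which the bonds change. Six atoms take part: C1 and O3 of the aldehyde `[O:3]=[CH:1]C1CC1`, and C2, C6, C4 and C5 of the bromodiene `[CH2:5]=[CH:4]/[CH:6]=[CH:2]/Br`. Two bonds form, C5-C1 and C2-O3. Within the diene, C5-C4 drops to a single bond, C6-C2 drops to a single bond, and C4-C6 rises to a double bond. In the aldehyde, C1-O3 drops to a single bond. The product is `Br[C@@H]1C=CC[C@@H](C2CC2)O1`, and the transition state treated is the exo one.

How high is the saddle point above the two molecules? Which kind of energy is meant, and which functional? There is one saddle point, yet several correct figures belong to it. A convention comes at the start: what follows is electronic energy at ωB97M-V/def2-TZVP on geometries from B3LYP-D3(BJ)/def2-SVP in the gas phase wherever nothing else is named, with each barrier counted from the separated molecules. Within that convention the calculation gives a 29.3 kcal/mol barrier in electronic energy above the separated molecules at ωB97M-V/def2-TZVP//B3LYP-D3(BJ)/def2-SVP in the gas phase.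

Now we go through the kinds of energy in turn. Zero-point energy is the vibrational energy that a molecule keeps even in its lowest vibrational state. With it included, the result is a 30.9 kcal/mol barrier in electronic energy with zero-point energy above the separated molecules at ωB97M-V/def2-TZVP//B3LYP-D3(BJ)/def2-SVP in the gas phase. Next stands a 30.0 kcal/mol barrier in enthalpy above the separated molecules at ωB97M-V/def2-TZVP//B3LYP-D3(BJ)/def2-SVP in the gas phase. How does the free energy look? Here the computed value is a 43.7 kcal/mol barrier in free energy (harmonic, 1 atm) above the separated molecules at ωB97M-V/def2-TZVP//B3LYP-D3(BJ)/def2-SVP in the gas phase. As for the size of that move, going from electronic energy to free energy (harmonic, 1 atm) at B3LYP-D3(BJ)/def2-SVP in the gas phase raises the barrier, counted from the separated molecules, by 14.5 kcal/mol. Treating the low modes differently leads to a 44.5 kcal/mol barrier in free energy (low modes after Grimme, 1 atm) above the separated molecules at ωB97M-V/def2-TZVP//B3LYP-D3(BJ)/def2-SVP in the gas phase.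

Before the standard state, a look at the level of theory, with the geometries kept as they are. What does each functional make of the same saddle point? Side by side, on the geometries optimised at B3LYP-D3(BJ)/def2-SVP, the saddle point's and those of the minima on both sides, the barrier in electronic energy above the separated molecules in the gas phase comes to 25.5 kcal/mol at B3LYP-D3(BJ)/def2-SVP, 24.6 kcal/mol at PBE0-D3(BJ)/def2-TZVP, 30.6 kcal/mol at ωB97X-D/def2-TZVP and 29.3 kcal/mol at ωB97M-V/def2-TZVP. Against the geometry's own level, in electronic energy in the gas phase, the change from B3LYP-D3(BJ)/def2-SVP to PBE0-D3(BJ)/def2-TZVP//B3LYP-D3(BJ)/def2-SVP moves the barrier, counted from the separated molecules, by 0.8 kcal/mol, which counts as about the same. Likewise, in electronic energy in the gas phase, the change from B3LYP-D3(BJ)/def2-SVP to ωB97X-D/def2-TZVP//B3LYP-D3(BJ)/def2-SVP raises the barrier, counted from the separated molecules, by 5.2 kcal/mol.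

What remains is the standard state, and with that changed the same saddle point has a 42.6 kcal/mol barrier in free energy (low modes after Grimme, 1 M) above the separated molecules at ωB97M-V/def2-TZVP//B3LYP-D3(BJ)/def2-SVP in the gas phase.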